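Two reactions, the dimethoxymethyl member and then the isopropoxy member: `COC(OC)[C@H:5]1[S:3][CH:6]=[C:2]1C>>COC(OC)/[CH:5]=[C:2](\C)[CH:6]=[S:3]` and `CC(C)O[C@@H:5]1[C:2](C)=[CH:6][S:3]1>>CC(C)O/[CH:5]=[C:2](\C)[CH:6]=[S:3]`.

One class holds both reactions shown: taken from left to right as drawn, either one is a four-electron ring opening of a 2H-thiete.

The single change: the dimethoxymethyl member carries a dimethoxymethyl group on C5, and the isopropoxy member carries an isopropoxy group there. Left-hand side of each: a four-membered ring of one sulfur and three carbons, with a carbon-carbon double bond in the ring and a methyl group on that double bond. Right-hand side of each: an open chain with two double bonds joined by one single bond, and one end of that stretch is a carbon-sulfur double bond. Bond bookkeeping, the same for both members: S3-C5 breaks, so the ring is gone. C2-C5 rises to a double bond, S3-C6 rises to a double bond, and C6-C2 drops to a single bond. The changed group sits directly on C5, an atom whose bonds change, on both sides: on the left, C5 is the ring carbon bonded to S3; on the right, it is one end of the C2-C5 double bond. In the isopropoxy member, an oxygen is the atom bonded to C5. In the dimethoxymethyl member, a carbon is, and that carbon bears the two oxygens.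

Neither the kind of energy nor the medium changes: each number is an electronic reaction energy in the gas phase; which member has the lower, that is the more negative, reaction energy is said only for differences above 1.0 kcal/mol; structures are not part of the comparison: reactants and products are those optimised at B3LYP-D3(BJ)/def2-SVP for both levels; right-hand side less left-hand side, taken between the reactant and the product, each at its lowest located minimum: that is either member's reaction energy.

The dimethoxymethyl member's reaction energy at B3LYP-D3(BJ)/def2-SVP amounts to -4.1 kcal/mol, the isopropoxy member's to -15.8 kcal/mol; the two differ by 11.7 kcal/mol, with the isopropoxy member the lower.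

For the reaction energy at B3LYP-D3(BJ)/def2-TZVP the calculation returns -4.0 kcal/mol for the dimethoxymethyl member and -15.2 kcal/mol for the isopropoxy member; the two differ by 11.2 kcal/mol, with the isopropoxy member the lower.

The difference, the isopropoxy member's reaction energy less the dimethoxymethyl member's, is what a formal exchange would cost or give: the isopropoxy member's reaction forwards together with the dimethoxymethyl member's backwards.

As the level changes, the dimethoxymethyl member's reaction energy shifts by +0.1 kcal/mol, the isopropoxy member's by +0.6 kcal/mol; the difference between the two changes by 0.5 kcal/mol, from -11.7 kcal/mol to -11.2 kcal/mol.

From 97 reactions of this class 120 pairs were formed and counted: the median sizes are 0.3 kcal/mol for the shift of a reaction energy and 0.5 kcal/mol for the change of a difference; in eight pairs out of ten the change stays at 1.0 kcal/mol or less; 87 pairs can be ranked at B3LYP-D3(BJ)/def2-SVP, and at B3LYP-D3(BJ)/def2-TZVP the ranking is unchanged in 84, reversed in none and lost, as too close, in 3; this pair was itself counted for the class.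

On a further pair from this class, the difference at B3LYP-D3(BJ)/def2-TZVP can be put equal to the one at B3LYP-D3(BJ)/def2-SVP, a rule that is off by 1.0 kcal/mol or less eight times out of ten; in 84 of the 87 ranked pairs the lower member stays the same; here the difference is no steadier than a single reaction energy, whose median shift is 0.3 kcal/mol against 0.5 kcal/mol; the 1.0 kcal/mol reflects how the differences scatter, not how accurate either level is.

This pair's own difference changes by 0.5 kcal/mol between the two settings, within the rule's 1.0 kcal/mol; the ranking is the same both times: the isopropoxy member lies lower at B3LYP-D3(BJ)/def2-SVP and at B3LYP-D3(BJ)/def2-TZVP.

How often such an estimate holds was counted on some computed cases of the class; for further cases it may hold less often.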